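Let us start with what stands on the board. We have `C/[N+:10]([CH2-:1])=[CH:4]/[C:2](C)=O` and `CCO[C:7]#[CH:9]`. In the molecule on the left, C1 is a bare methylene end with the formal negative charge, and it is bonded to N10. N10 carries a methyl group and the formal positive charge, and it is double-bonded to C4. C4 holds one hydrogen and the acetyl group, whose carbonyl carbon is C2. In the molecule on the right, C7 and C9 are joined by a triple bond. C7 carries the ethoxy group and C9 carries a hydrogen.

Each molecule offers two carbons, and there are two ways to join them. We can bring C9 to C4 and C7 to C1: C4-C9 forms and C1-C7 forms, as in `C/[N+:10]([CH2-:1])=[CH:4]/[C:2](C)=O.CCO[C:7]#[CH:9]>>CCO[C:7]1=[CH:9][C@H:4]([C:2](C)=O)[N:10](C)[CH2:1]1`. The ethoxy-bearing carbon lands on the methylene end, and we call this the substituted carbon at unsubstituted carbon path. Or we can swap the two ends of the triple bond: C4-C7 forms and C1-C9 forms, as in `C/[N+:10]([CH2-:1])=[CH:4]/[C:2](C)=[O:8].CCO[C:7]#[CH:9]>>CCO[C:7]1=[CH:9][CH2:1][N:10](C)[C@@H:4]1[C:2](C)=[O:8]`. Here the ethoxy-bearing carbon lands on the acetyl-bearing carbon, and this is the substituted carbon at substituted carbon path. Either way the product is a five-membered ring containing one nitrogen and one carbon-carbon double bond, `CCOC1=C[C@H](C(C)=O)N(C)C1` on one path and `CCOC1=CCN(C)[C@@H]1C(C)=O` on the other.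

What would one expect from the structures alone? The forecaster reasoned that C1 would be the nucleophilic end of the acetyl-bearing molecule, probably a mistake, as the enolate-like C4 is the likelier nucleophilic end. It reasoned that the carbonyl would pull density away and leave C4 as the electrophilic end, probably also a mistake, as the carbonyl stabilises negative charge on C4 and makes C1 the likelier electrophilic end. The forecaster thought that the oxygen lone pair of the ethoxy group would push density onto C9. It judged that C9 would be the nucleophilic carbon of the triple bond. Taking C4 as the electrophilic end, the forecaster argued that large orbital coefficients at C9 and C4 should be matched, which would pair C7 with C1. It reasoned that the ethoxy and acetyl groups would stay off adjacent forming centres on that route. The forecaster expected that the substituted carbon at unsubstituted carbon path would have the lower barrier.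

For the energies, here the level is ωB97M-V/def2-TZVP//B3LYP-D3(BJ)/def2-SVP in the gas phase, energies are told in electronic energy and a barrier is measured from the separated molecules, save where something else is named. The blind forecast that the substituted carbon at unsubstituted carbon path would have the lower barrier does not hold: the barrier in electronic energy above the separated molecules at ωB97M-V/def2-TZVP//B3LYP-D3(BJ)/def2-SVP in the gas phase on the substituted carbon at unsubstituted carbon path, 5.8 kcal/mol, and that on the substituted carbon at substituted carbon path, 5.0 kcal/mol, are about the same.

Now we walk each path to its saddle point, and in both transition states the acetyl carbonyl group is s-cis to the reacting C4-N10 double bond. C1-C7 at the transition state of the substituted carbon at unsubstituted carbon path, 2.25 Å, is shorter than C4-C9, 2.64 Å. On the other path we hold the two forming bonds side by side as well: C4-C7 at the transition state of the substituted carbon at substituted carbon path, 2.41 Å, and C1-C9, 2.43 Å, are about the same.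

We set the two barriers side by side next: the barrier in electronic energy above the separated molecules at ωB97M-V/def2-TZVP//B3LYP-D3(BJ)/def2-SVP in the gas phase of the substituted carbon at substituted carbon path and that of the substituted carbon at unsubstituted carbon path lie 0.8 kcal/mol apart, which counts as about the same. The substituted carbon at substituted carbon path and the substituted carbon at unsubstituted carbon path lie too close to name a winner.

Next we ask where the saddle points stand, and we fix our terms first: by bond order is meant the Wiberg bond order in the IAO basis, by charge the IAO charge, at B3LYP-D3(BJ)/def2-SVP. Then to position on the path: the transition state is early in both paths. For the balance of the two forming bonds, we stay with the path that joins C7 to C4: at the transition state of the substituted carbon at substituted carbon path, C1-C9 and C4-C7 are about equally far along. At the two ends of the molecule that carries the acetyl group, the two paths are about the same in the charge on C4 and the charge on C1, all at the transition state.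

We go on to the products drawn on the board: the reaction energy in electronic energy between the separate, relaxed molecules of the two sides at ωB97M-V/def2-TZVP//B3LYP-D3(BJ)/def2-SVP in the gas phase on the substituted carbon at unsubstituted carbon path, -82.2 kcal/mol, and that on the substituted carbon at substituted carbon path, -81.5 kcal/mol, are about the same. A second pair of barriers comes from the calculation that supplied the geometries: the barrier in electronic energy above the separated molecules at B3LYP-D3(BJ)/def2-SVP in the gas phase on the substituted carbon at unsubstituted carbon path, 2.9 kcal/mol, and that on the substituted carbon at substituted carbon path, 2.0 kcal/mol, are about the same.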